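`Br[C:4]#[N+:9][O-:8].Cc1cccc(/[CH:2]=[N:7]/C)c1`

Start with the ring in which the bonds change: five atoms, C2, N7, C4, N9 and O8. The reaction as drawn is `Br[C:4]#[N+:9][O-:8].Cc1cccc(/[CH:2]=[N:7]/C)c1>>Cc1cccc([C@@H:2]2[O:8][N:9]=[C:4](Br)[N:7]2C)c1`. The step drawn here, read from left to right, is a 1,3-dipolar cycloaddition of a nitrile oxide to an imine. Partner A is `[O-:8][N+:9]#[C:4]Br`, which bears C4, O8 and N9, and partner B is `C/[N:7]=[CH:2]/c1cccc(C)c1`, which bears C2 and N7.

On partner A, C4 carries the bromine and a triple bond to N9, and N9 carries O8; the formal plus charge sits on N9 and the formal minus charge on O8. On partner B, C2 carries one hydrogen and a benzene ring with a methyl group on it, and it is double-bonded to N7, which carries a methyl group of its own. Two bonds form, C4-N7 and O8-C2, and that closes the ring. C4-N9 is triple on the left and double on the right, and N7-C2 drops to a single bond. The bromine, the benzene ring and the methyl group on N7 all stay where they are, as substituents on the new ring.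

How long are the two new bonds at the saddle point? The optimised structure has C4-N7 at 2.05 Å and O8-C2 at 2.58 Å at the transition state. For comparison, the calculation has a C4-N7 distance of 1.38 Å at the product end of the path and an O8-C2 distance of 1.43 Å.

The charges are IAO charges and the bond orders are of Wiberg's kind, in the IAO basis, at B3LYP-D3(BJ)/def2-SVP. How far has each new bond come by that measure? The bond order of C4-N7 at the transition state, 0.31, is larger than that of O8-C2, 0.12. Put as progress, C4-N7 has covered 27% of the way to its product bond order at the transition state, and O8-C2 has covered 13% of the way to its product bond order. The two forming bonds have made 20% of their change in bond order on average, and the calculation gives a synchronicity of 0.64 at the transition state. The other ring bonds stand at a C4-N9 bond order of 2.06 at the transition state, an N7-C2 bond order of 1.68 and an O8-N9 bond order of 1.38. Where does that put the saddle point between the two ends? The saddle point is early.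

Which partner gives electrons on the way there? Partner B has given up 0.11 e of charge at the transition state, and partner A has taken up 0.11 e of charge at the transition state.

How high is the climb? Unless something else is named, an energy here is an electronic energy at ωB97M-V/def2-TZVP on geometries from B3LYP-D3(BJ)/def2-SVP in the gas phase, and a barrier is counted from the separated molecules. In the calculation the step needs a barrier in electronic energy above the separated molecules at ωB97M-V/def2-TZVP//B3LYP-D3(BJ)/def2-SVP in the gas phase that comes to 8.2 kcal/mol. Where does the step end? It comes out with a -50.5 kcal/mol reaction energy in electronic energy between the separate, relaxed molecules of the two sides at ωB97M-V/def2-TZVP//B3LYP-D3(BJ)/def2-SVP in the gas phase.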